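Look at what sits on the reacting atoms in `CC(=O)[CH:4]=[N+:7]=[N-:9].CCOC(=O)C[C:2]#[CH:8]>>CCOC(=O)C[C:2]1=[CH:8][N:9]=[N:7][C@H:4]1C(C)=O`: C4 bears a hydrogen and an acetyl group, C8 bears a hydrogen, and C2 bears a methylene group that leads on to an ethyl ester. The step drawn here, read from left to right, is a 1,3-dipolar cycloaddition of a diazo compound to an alkyne. In `CC(=O)[CH:4]=[N+:7]=[N-:9]` the carbonyl carbon of the acetyl group is bonded straight to C4, and C4, N7 and N9 form a chain with a formal plus charge on N7 and a formal minus charge on N9. In `[CH:8]#[C:2]CC(=O)OCC` the triple bond C2-C8 stands at the end of the carbon chain, with C8 as its terminal carbon. Two bonds form: C4-C2 joins the diazo carbon to the substituted alkyne carbon, and N9-C8 joins the terminal nitrogen to the terminal alkyne carbon. C4-N7 drops to a single bond, and C2-C8 drops to a double bond. The product `CCOC(=O)C[C:2]1=[CH:8][N:9]=[N:7][C@H:4]1C(C)=O` is a five-membered ring of C4, C2, C8, N9 and N7 with no formal charges. Its C4 is drawn as a stereocentre. As its zero a barrier has the separated molecules; every structure stays as optimised in the gas phase; a solvent model changes the energy alone; one level serves throughout, B3LYP-D3(BJ)/def2-SVP, and the energies are electronic. For this step the calculation gives a barrier of 10.9 kcal/mol in the gas phase and of 13.7 kcal/mol in a conductor-like polarizable continuum model of toluene; the shift with the change of medium is +2.8 kcal/mol. With 739 steps of this class counted, the same change of medium shifts the barrier by +1.0 kcal/mol in the median, and by +0.1 kcal/mol to +1.7 kcal/mol in eight of ten; this step, itself counted, lies above that span. When a further step of the class is taken up, add 1.0 kcal/mol to its barrier in the gas phase to estimate the one in the conductor-like model of toluene; that estimate has a margin of 0.9 kcal/mol, the span's greatest distance from the median; the margin takes up the spread of the shift: how near a continuum model comes to a real solvent is another matter; more than half of the median shift is margin here (0.9 kcal/mol of 1.0 kcal/mol): the direction carries to a further step, the size much less so. Carried out on this step, the rule gives 10.9 kcal/mol plus 1.0 kcal/mol, that is 11.9 kcal/mol; computed in the conductor-like model of toluene, the barrier is 13.7 kcal/mol, and that leaves 1.8 kcal/mol, outside the margin; with nothing added the gap would be 2.8 kcal/mol.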